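`Cc1cc(-c2ccco2)c(N(C[CH:4]=[CH2:2])C(=O)c2nc[nH]c2C(=O)Nc2ccc(F)cc2)[c:6]c1`

The bonds at stake are C4-C6 and C2-C4, in this reaction: `Cc1cc(-c2ccco2)c(N(C[CH:4]=[CH2:2])C(=O)c2nc[nH]c2C(=O)Nc2ccc(F)cc2)[c:6]c1>>Cc1cc(-c2ccco2)c2[c:6](c1)[C@H:4]([CH2:2])CN2C(=O)c1nc[nH]c1C(=O)Nc1ccc(F)cc1`

C4-C6 forms, and no bond is drawn as breaking. C2-C4 falls to a single bond, and the product carries its unpaired electron on C2.

As drawn, the step is a five-membered ring closure by an aryl radical on an allyl group.

Which groups sit on the reacting atoms? C6 is the radical carbon of the benzene ring, bonded to the ring carbon that carries the amide nitrogen. That nitrogen bears a methylene group, and this methylene is bonded to C4, which is doubly bonded to C2. The furan ring is bonded to the other neighbour of the nitrogen-bearing carbon. The new ring runs through C6, the nitrogen-bearing carbon, the nitrogen, the methylene and C4.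

At the saddle point, how far apart are C4 and C6, and what is the length of C2-C4? The computation returns C4-C6 of length 2.29 Å at the saddle, alongside a C2-C4 distance of 1.35 Å at the saddle point.

The allyl double bond on the left of the drawing shows a C2-C4 separation of 1.32 Å in the path's first minimum. On the right of the drawing, the two bonds show C4-C6 measuring 1.52 Å at the product end of the path and a C2-C4 distance of 1.48 Å at the path's end.

How high is the barrier, and where does the step finish? For the energies, barriers count from the path's first minimum, as gas-phase electronic energy. The energies and structures come from OrbMol v2, a neural network potential. The computation finds a barrier of 3.0 kcal/mol. The step comes out with a -33.2 kcal/mol reaction energy, between the two end minima. The path was traced from a single starting conformer. The potential was fitted to ωB97M-V/def2-TZVPD.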